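How far along its path does the saddle point of this step lie, and where does that place the step among its like?

At the reactant end of the path, before any bond has started to change, there is one molecule, `CC(C)Oc1ccc(Cc2noc(=O)o2)cc1`, and the step as drawn is `CC(C)Oc1ccc([CH2:9][c:3]2[n:6][o:5][c:1](=O)[o:4]2)cc1>>CC(C)Oc1ccc([CH2:9][N:6]=[C:3]=[O:4])cc1.O=[C:1]=[O:5]`. As drawn, from left to right, this step is a loss of carbon dioxide from a dioxazolone to an isocyanate (the Lossen type).

The reactant holds a ring of five atoms with one side chain. Going round the ring, C3 is bonded to N6, N6 to O5, O5 to C1, C1 to O4, and O4 back to C3. C1 stands between the two ring oxygens, O4 and O5, and carries a third oxygen outside the ring as a carbonyl group. C3 stands between N6 and O4 and bears the one substituent of the ring, the methylene carbon C9. N6, O5 and O4 carry nothing outside the ring. C9 has two hydrogens and a benzene ring on it, and that benzene ring bears an isopropoxy group para to C9. Neither the benzene ring nor the isopropoxy group holds a bond that changes in this step.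

The product end holds two molecules, the isocyanate `CC(C)Oc1ccc([CH2:9][N:6]=[C:3]=[O:4])cc1` and carbon dioxide, `O=[C:1]=[O:5]`. Four bonds have to form or break between the labelled atoms, one forming and three breaking. The new bond is C9-N6, which joins the methylene carbon to the ring nitrogen. C9-C3 breaks, and the side chain parts from the ring carbon that carried it. The group passing from C3 to N6 is the whole side chain, a methylene carbon with its substituted benzene ring. N6-O5 breaks and opens the ring. C1-O4 breaks as well, and the ring falls into two fragments. C3-O4 rises to a double bond. O5-C1 rises to a double bond. The atoms N6, C3 and O4 end up as the isocyanate group, with C9 on N6. The atoms C1 and O5, with the carbonyl oxygen on C1, leave as carbon dioxide.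

How far a bond has come means the share that it has made of its change in Wiberg bond order between the path's two ends; energies are electronic, at B3LYP-D3(BJ)/def2-SVP, in the gas phase, counted from the minimum at the reactant end of the path. 36.7 kcal/mol up to the saddle point, -45.3 kcal/mol from end to end of the path. The saddle point has C9-N6 at 2.25 Å (bond order 0.12), C9-C3 at 1.59 Å (bond order 0.80), N6-O5 at 1.95 Å (bond order 0.34) and C1-O4 at 2.11 Å (bond order 0.21). There the four forming and breaking bonds have come 44% of their way on the mean; in its class, 65 steps computed alike, the median is 45% and eight of ten lie between 44% and 46%: this step lies at the lower edge of that span, within a point of its end. Of these steps the half with a reaction energy of -46.0 kcal/mol or under has its saddle points at a median of 45%, the other half at 46%: within a point of each other: in this class the two halves do not part; this step is of the less downhill half. Beside two other classes computed alike, from the most downhill on, each with its median reaction energy and the median of how far the bonds have come at its saddle points: this step's own class, 65 steps: -46.0 kcal/mol, 45%; 165 steps of the kind a hetero-Diels-Alder reaction of a heterodiene with an alkene: -29.0 kcal/mol, 35%; 74 steps of the kind a loss of dinitrogen from a 2,5-disubstituted tetrazole to a nitrile imine: +20.4 kcal/mol, 68%. On a next step of this step's class allow for one point to either side of the class's median: eight of ten or more of its steps lie within that.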